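`CC(C)(C)OC(=O)C[S:6][O:2][CH2:8][C:3]#[CH:9]`

The sulfur S6 of the starting material carries a methylene group that leads on to a tert-butyl ester, and its other bond goes to O2. The step as drawn is `CC(C)(C)OC(=O)C[S:6][O:2][CH2:8][C:3]#[CH:9]>>CC(C)(C)OC(=O)C[S@@:6]([CH:9]=[C:3]=[CH2:8])=[O:2]`. The step drawn here, read from left to right, is a [2,3]-sigmatropic rearrangement of a propargylic sulfenate to an allenyl sulfoxide.

O2 is in turn joined to C8, a methylene carbon with two hydrogens. C8 is attached to C3, one end of the alkyne, and C9, the other end, is a terminal carbon bearing one hydrogen. The atoms S6, O2, C8, C3 and C9 thus make an open chain, with sulfur at one end and the terminal alkyne carbon at the other. The tert-butyl ester takes no part in the bond changes: a methylene group lies between its carbonyl carbon and S6, and none of the ester's bonds changes.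

Reading across the arrow, a new bond C9-S6 forms and joins the two ends of that chain. C8-O2 breaks, which takes the oxygen off the propargylic carbon. Three bonds change their drawn order: C3-C8 rises to a double bond, O2-S6 rises to a double bond, and C9-C3 goes from triple to double. At the saddle point the reacting atoms form a ring of five atoms. The product has a new allene unit, with C3 at its centre, C8 as a methylene end and C9 bearing one hydrogen and the sulfur. S6 now holds O2 as a doubly bonded oxygen, C9 and the methylene group of the ester side, and it is drawn with a defined configuration.

Counted from the reactant at its lowest located minimum: electronic energies, gas phase, geometries from B3LYP-D3(BJ)/def2-SVP throughout. Between B3LYP/def2-SVP and B3LYP-D3(BJ)/def2-SVP this step's barrier moves by -1.1 kcal/mol: from 24.0 kcal/mol to 22.9 kcal/mol. Eight of ten of the 65 steps of its class computed alike show a move between -4.0 kcal/mol and -0.8 kcal/mol, with a median of -2.3 kcal/mol: this step lies inside that span. The barrier at B3LYP/def2-SVP with the class's median added came within 1.7 kcal/mol of the barrier at B3LYP-D3(BJ)/def2-SVP in eight of ten or more of these steps: allow for as much on a next step of the class. On this step itself 24.0 kcal/mol with the median added gives 21.7 kcal/mol, 1.2 kcal/mol from the 22.9 kcal/mol at B3LYP-D3(BJ)/def2-SVP: within that allowance; taken as it is, the barrier at B3LYP/def2-SVP misses that at B3LYP-D3(BJ)/def2-SVP by 1.1 kcal/mol; this step is itself among the 65 steps counted.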